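`O=C1CCC[C:1](Cl)=[CH:5]1.FC(F)(F)[C:7](=[O:2])[O:4][OH:8]>>O=C1CCC[C@@:1]2(Cl)[C@@H:5]1[O:8]2.FC(F)(F)[C:7]([OH:2])=[O:4]`

`O=C1CCC[C:1](Cl)=[CH:5]1.C[C:7](=[O:2])[O:4][OH:8]>>O=C1CCC[C@:1]2(Cl)[C@H:5]1[O:8]2.C[C:7]([OH:2])=[O:4]`

As drawn, from left to right, either reaction is an epoxidation of an alkene by a peracid (the Prilezhaev reaction).

Same in the trifluoromethyl member and the methyl member: the alkene partner, a six-membered carbon ring with a ketone and the ring double bond C5-C1. C5 carries one hydrogen and is bonded to the ketone carbon; C1 carries the chlorine and is bonded to a ring methylene. The oxidant in each is a peracid: C7 carries the carbonyl oxygen O2 and the peroxy oxygen O4, and O4 is bonded to O8, which carries H8.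

The bond changes are shared as well. Three bonds form: C5-O8 and C1-O8, which close a three-membered ring on the two alkene carbons, and H8-O2. Two bonds break: O8-O4 and O8-H8. C5-C1 drops to a single bond, O4-C7 rises to a double bond, and C7-O2 drops to a single bond.

The one change is the group on C7: trifluoromethyl in the trifluoromethyl member, methyl in the methyl member. C7 keeps the same three neighbours throughout, and it stands next to O4 and O2, the two oxygens that gain or lose a bond. The group is bonded to C7, two bonds from each of those oxygens and three from O8.

The ring partner ends as an epoxide fused to the six-membered ring, with the chlorine on C1 and the ketone intact. The peracid ends as its carboxylic acid, with O4 as the carbonyl oxygen and the former H8 on O2: trifluoroacetic acid in the trifluoromethyl member, acetic acid in the methyl member.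

The geometries come from B3LYP-D3(BJ)/def2-SVP for both kinds of energy, the harmonic frequencies from the same level; the two barriers have the same kind of zero: the separated molecules; at 1.0 kcal/mol or less a gap counts as too close to call; every barrier below is computed at B3LYP-D3(BJ)/def2-SVP in the gas phase; 298.15 K and 1 atm, ideal gas, are the conditions of the free energies; at the saddle point the two molecules move as one: of two molecules' translation and rotation only one molecule's is left, and the free energy counts that loss where the electronic energy does not.

In electronic energy one finds a barrier of 9.9 kcal/mol for the trifluoromethyl member and of 16.0 kcal/mol for the methyl member; the gap is 6.1 kcal/mol, and the lower barrier is the trifluoromethyl member's.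

For the trifluoromethyl member the barrier in free energy is 20.8 kcal/mol, for the methyl member it is 26.5 kcal/mol; the gap is 5.7 kcal/mol, and the lower barrier is the trifluoromethyl member's.

The barriers move by +10.9 kcal/mol for the trifluoromethyl member and by +10.5 kcal/mol for the methyl member between electronic energy and free energy; with its sign, as the methyl member's barrier less the trifluoromethyl member's, the gap reads +6.1 kcal/mol and then +5.7 kcal/mol: a move of 0.4 kcal/mol.

For the 551 pairs counted in this class, which 404 reactions make up, a gap moves by 0.3 kcal/mol in the median where a barrier moves by 10.9 kcal/mol (sizes alone), and by 0.8 kcal/mol or less in eight pairs of ten; of the 390 pairs whose gap is called in electronic energy, the order in free energy is the same in 361, the reverse in none and too close to call in 29; the count takes in this pair too.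

Where a further pair of the class comes in, the gap in electronic energy carries over to free energy as it is, within 0.8 kcal/mol in eight cases of ten; against a gap's 0.3 kcal/mol, a barrier's own median move is 10.9 kcal/mol: twice as much or more; how true the harmonic treatment is lies outside these numbers.

The gap of this pair moves by 0.4 kcal/mol, which lies within the 0.8 kcal/mol that covers eight cases of ten; the trifluoromethyl member has the lower barrier in electronic energy and in free energy alike: the order holds.

How often such an estimate holds was counted on some computed cases of the class; for further cases it may hold less often.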